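On seeing the structures, `Br[c:8]1o[cH:5][cH:4][cH:2]1.O=C1C=C(Cl)C(=O)[CH:3]=[CH:9]1>>O=C1C=C(Cl)C(=O)[C@H:3]2[C@H:5]3O[C@:8](Br)([CH:2]=[CH:4]3)[C@@H:9]12`, the first thought went to the ring with the two carbonyl groups, and to how ready its open double bond is to react.

As drawn, from left to right, this step is a Diels-Alder reaction.

Partner A is `Br[c:8]1[cH:2][cH:4][cH:5]o1`, which bears C2, C4, C5 and C8, and partner B is `O=C1[CH:9]=[CH:3]C(=O)C(Cl)=C1`, which bears C3 and C9.

What can be read off the drawing before anything is estimated? Two bonds must form, C8-C9 and C5-C3. C9-C3 drops to a single bond. C8-C2 and C4-C5 also drop to single bonds, while C2-C4 rises to a double bond. The ring oxygen is bonded to both C8 and C5, and it ends as a bridge between them. C8 carries the bromine and C5 carries a hydrogen. C3 and C9 each carry a hydrogen, and each is joined to a carbonyl carbon. The chlorine stands on the other carbon-carbon double bond of that ring.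

What would one need to know to estimate how high this step climbs? The forecaster reasoned that partner B should be strongly activated because both ends of C3-C9 sit beta to a carbonyl group. It thought the chlorine should pull further electron density out of that ring. The forecaster judged that partner A should be a less willing reaction partner since it would have to give up part of its ring stabilization. The forecaster concluded that the barrier should lie above the very easy cases and below those of unactivated pairs.

And the geometry at the top of the climb? The forecaster thought the two forming bonds should be quite unequal. The forecaster reasoned that the bromine should hinder C8 and stabilise cationic charge there. It expected C5-C3 to be the shorter bond and C8-C9 to stay much longer. The forecaster judged that the transition state should be early because the forming bonds should be long and the product only modestly stable, but the second reason is mistaken: by the Hammond postulate, a less stable product points to a later transition state.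

Each of these claims can now be tested, beginning with a plain question: is there a genuine saddle point between the two sides? The optimised structure has a single imaginary frequency of 506i cm-1, and the path has a single stage.

How long are the forming bonds at that point? The calculation finds C8-C9 at 2.21 Å at the transition state; the forecast of 2.58 Å for C8-C9 was 0.37 Å too long. The second forming bond appears as C5-C3 at 2.00 Å. The forecast of 2.12 Å for C5-C3 was 0.12 Å too long, which counts as a hit. For comparison, the product carries C8-C9 at 1.60 Å at the product end of the path and C5-C3 at 1.58 Å.

Lengths alone leave open how far the bonding has come, and that needs a measure of its own. The charges are IAO charges and the bond orders are of Wiberg's kind, in the IAO basis, at B3LYP-D3(BJ)/def2-SVP. The new bonds appear as C8-C9 with a bond order of 0.39 at the transition state and C5-C3 with a bond order of 0.50. Inside partner A the computed values are C2-C4 with a bond order of 1.62, C8-C2 with a bond order of 1.22 and C4-C5 with a bond order of 1.21. Partner B contributes C9-C3 with a bond order of 1.30. C8-C9 has covered 43% of the way to its product bond order, and C5-C3 has covered 54% of the way to its product bond order. The two forming bonds have made 48% of their change in bond order on average; the blind forecast that the transition state would be early does not hold: this is a central transition state.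

Does charge move between the partners, and in which direction? Partner A has given up 0.20 e of charge at the transition state, and partner B has taken up 0.20 e of charge at the transition state. Which orbital pair stands nearer in energy? The relevant levels are the HOMO of partner A at -6.3 eV at B3LYP-D3(BJ)/def2-SVP and the LUMO of partner B at -3.9 eV at B3LYP-D3(BJ)/def2-SVP. The gap from the HOMO of partner A to the LUMO of partner B at B3LYP-D3(BJ)/def2-SVP, 2.4 eV, is smaller than the gap from the HOMO of partner B to the LUMO of partner A at B3LYP-D3(BJ)/def2-SVP, 7.6 eV.

That leaves the energies, and the convention has to be fixed before any of them is quoted. Unless the sentence names something else, read every energy as electronic energy at ωB97M-V/def2-TZVP on geometries from B3LYP-D3(BJ)/def2-SVP in the gas phase and every barrier as measured from the separated molecules. The path computed for this step runs through the exo saddle point. How do the two sides of the step compare? The calculation gives a reaction energy of -12.8 kcal/mol in electronic energy between the separate, relaxed molecules of the two sides at ωB97M-V/def2-TZVP//B3LYP-D3(BJ)/def2-SVP in the gas phase.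

What does reshaping each partner cost? The electronic distortion energy of partner B at B3LYP-D3(BJ)/def2-SVP in the gas phase, 14.5 kcal/mol, is smaller than that of partner A, 24.8 kcal/mol. What pays for it? The answer is an electronic interaction energy of -26.7 kcal/mol between the two distorted partners at the transition state at B3LYP-D3(BJ)/def2-SVP in the gas phase. The 24.8 kcal/mol of electronic energy to distort partner A, the 14.5 kcal/mol of electronic energy to distort partner B and the electronic interaction energy of -26.7 kcal/mol between them add up to the barrier of 12.6 kcal/mol in electronic energy above the separated molecules at B3LYP-D3(BJ)/def2-SVP in the gas phase.

One question remains, the height of the step itself. The climb comes out as a 15.7 kcal/mol barrier in electronic energy above the separated molecules at ωB97M-V/def2-TZVP//B3LYP-D3(BJ)/def2-SVP in the gas phase. The blind forecast of 17.0 kcal/mol for the barrier in electronic energy above the separated molecules at ωB97M-V/def2-TZVP//B3LYP-D3(BJ)/def2-SVP in the gas phase was 1.3 kcal/mol too high, which counts as a hit.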